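`CO[C:7](=O)[C@@:6]1(C)[CH:2]=[CH:3][C:4](c2ccc(Br)cc2)=[CH:5]1`

A: On the left, ring carbon C6 is quaternary: it carries a methyl group and the ester group, whose carbonyl carbon is C7. Next to it stands C5, a ring carbon with one hydrogen, double-bonded to C4, and C4 bears the bromophenyl group.

B: And the step as a whole?

A: Drawn out, it is `CO[C:7](=O)[C@@:6]1(C)[CH:2]=[CH:3][C:4](c2ccc(Br)cc2)=[CH:5]1>>CO[C:7](=O)[C@H:5]1[C:6](C)=[CH:2][CH:3]=[C:4]1c1ccc(Br)cc1`.

B: Which bonds change?

A: C7-C5 forms and C7-C6 breaks. In the ring, C6-C2 rises to a double bond, C4-C3 rises to a double bond, C5-C4 drops to a single bond and C3-C2 drops to a single bond. C5 ends up with the ester group and its hydrogen, and C6 ends up with its methyl group on a double bond.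

A: The step drawn here, read from left to right, is a [1,5]-sigmatropic shift of an acyl group around a cyclopentadiene ring.

B: What would one expect from the structures alone?

A: The forecaster reasoned that the carbonyl carbon could bond to both ring carbons through a bridged transition state. The barrier should lie above that of a hydrogen migration and below that of a methyl migration.

B: Does the bromophenyl group come into it?

A: The forecaster thought it would influence the barrier only mildly, since it stood at neither terminus.

B: And the energy of the product?

A: The forecaster expected the product to lie below the reactant. A methyl group on a double bond should help, and the loss of the quaternary centre should help too.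

B: So how high is the climb?

A: Unless something else is named, an energy here is an electronic energy at ωB97M-V/def2-TZVP on geometries from B3LYP-D3(BJ)/def2-SVP in the gas phase, and a barrier is counted from the reactant at its lowest located minimum. The calculation finds a barrier of 29.6 kcal/mol in electronic energy above the reactant at its lowest located minimum at ωB97M-V/def2-TZVP//B3LYP-D3(BJ)/def2-SVP in the gas phase. The blind forecast of 27.0 kcal/mol for the barrier in electronic energy above the reactant at its lowest located minimum at ωB97M-V/def2-TZVP//B3LYP-D3(BJ)/def2-SVP in the gas phase came out 2.6 kcal/mol too low.

B: And from the minimum at the reactant end of the path?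

A: Counted from there, the climb comes to a barrier of 29.6 kcal/mol in electronic energy above the minimum at the reactant end of the path at ωB97M-V/def2-TZVP//B3LYP-D3(BJ)/def2-SVP in the gas phase.

B: What do other levels give on these geometries?

A: Keeping the structures of the saddle point and of the minima on both sides as B3LYP-D3(BJ)/def2-SVP gave them, the barrier in electronic energy above the reactant at its lowest located minimum in the gas phase is 26.8 kcal/mol at B3LYP-D3(BJ)/def2-SVP, 26.9 kcal/mol at B3LYP-D3(BJ)/6-31G(d), 27.8 kcal/mol at B3LYP-D3(BJ)/def2-TZVP, 28.0 kcal/mol at ωB97X-D/def2-SVP and 29.6 kcal/mol at ωB97M-V/def2-TZVP.

B: And each shift against the level of the geometries?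

A: Going from B3LYP-D3(BJ)/def2-SVP to B3LYP-D3(BJ)/6-31G(d)//B3LYP-D3(BJ)/def2-SVP, in electronic energy in the gas phase, moves the barrier, counted from the reactant at its lowest located minimum, by 0.1 kcal/mol, which counts as about the same. Next, going from B3LYP-D3(BJ)/def2-SVP to B3LYP-D3(BJ)/def2-TZVP//B3LYP-D3(BJ)/def2-SVP, in electronic energy in the gas phase, moves the barrier, counted from the reactant at its lowest located minimum, by 1.0 kcal/mol, which counts as about the same. Then going from B3LYP-D3(BJ)/def2-SVP to ωB97X-D/def2-SVP//B3LYP-D3(BJ)/def2-SVP, in electronic energy in the gas phase, raises the barrier, counted from the reactant at its lowest located minimum, by 1.2 kcal/mol.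

B: What does a continuum around the molecule do?

A: Going from the gas phase to a conductor-like polarizable continuum model of toluene at B3LYP-D3(BJ)/def2-SVP, in electronic energy, moves the barrier, counted from the reactant at its lowest located minimum, by 0.3 kcal/mol, which counts as about the same. Next, going from the gas phase to the SMD (solvation model based on density) continuum model of toluene at B3LYP-D3(BJ)/def2-SVP, in electronic energy, moves the barrier, counted from the reactant at its lowest located minimum, by 0.4 kcal/mol, which counts as about the same. Then going from the gas phase to a conductor-like polarizable continuum model of acetonitrile at B3LYP-D3(BJ)/def2-SVP, in electronic energy, moves the barrier, counted from the reactant at its lowest located minimum, by 0.6 kcal/mol, which counts as about the same. Finally, going from the gas phase to the SMD (solvation model based on density) continuum model of acetonitrile at B3LYP-D3(BJ)/def2-SVP, in electronic energy, moves the barrier, counted from the reactant at its lowest located minimum, by 0.8 kcal/mol, which counts as about the same.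

B: Where does the step lead?

A: The step has a -3.6 kcal/mol reaction energy in electronic energy between the minima at the two ends of the path at ωB97M-V/def2-TZVP//B3LYP-D3(BJ)/def2-SVP in the gas phase. The calculation also holds a -6.0 kcal/mol reaction energy in electronic energy between the minima at the two ends of the path at B3LYP-D3(BJ)/def2-SVP in the gas phase. The two sides show a -4.6 kcal/mol reaction energy in electronic energy between the separate, relaxed molecules of the two sides at ωB97M-V/def2-TZVP//B3LYP-D3(BJ)/def2-SVP in the gas phase. The blind forecast of -4.0 kcal/mol for the reaction energy in electronic energy between the separate, relaxed molecules of the two sides at ωB97M-V/def2-TZVP//B3LYP-D3(BJ)/def2-SVP in the gas phase came out 0.6 kcal/mol too high, which counts as a hit.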